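Which of the two new carbon-nitrogen bonds is the shorter at the transition state of `c12[C@@H](NC[C:7]#[CH:8])CCc2ccc(c1)O.C([N:5]=[N+:3]=[N-:4])c1ccc(F)cc1>>c1c(ccc(C[n:5]2[c:7]([cH:8][n:4][n:3]2)CN[C@@H]2c3cc(O)ccc3CC2)c1)F`, and how high does the barrier lie? The drawing shows a cycloaddition of an azide to a terminal alkyne that gives the 1,5-triazole. In the substrate, C7 and C8 are joined by a triple bond. C8 carries a hydrogen, and C7 carries the methylene group that ties the alkyne to the secondary amine nitrogen on the bicyclic ring system. In the fluorobenzyl azide, N5 bears the benzyl methylene group, N3 is the central nitrogen with the formal positive charge, and N4 is the terminal nitrogen with the formal negative charge. Two bonds form, C8-N4 and C7-N5. C7-N5 joins the two atoms that carry substituents, whereas C8-N4 joins the carbon bearing hydrogen to the terminal nitrogen. The product contains a five-membered ring of two carbons and three nitrogens. The hydroxyl group and the fluorine each stand on a benzene ring, and neither sits on a reacting atom. Behind the geometries and energies stands OrbMol v2, which is a neural network potential. The potential imitates ωB97M-V with def2-TZVPD. A small network trained on like steps at the potential's target DFT level corrected geometries and energies alike.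

How long are the two new bonds at the transition state? C7-N5 at the saddle, 2.16 Å, is longer than C8-N4, 2.12 Å. In the triazole ring, the same two bonds come out at a C8-N4 distance of 1.36 Å at the path's product end and a C7-N5 distance of 1.35 Å at the end of the path. How far has each bond changed at the transition state? The charges and the Wiberg bond orders were computed with GFN2-xTB. The two new bonds show a C8-N4 bond order of 0.29 at the transition state and a C7-N5 bond order of 0.23. The alkyne link has a C8-C7 bond order of 2.58. The nitrogen chain of the azide has an N5-N3 bond order of 1.47 and an N3-N4 bond order of 2.06. Which partner gives electrons? The substrate has given up electron density at the saddle point, and the fluorobenzyl azide has taken up electron density at the saddle point.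

How high is the step, and where does it finish? For these energies, the measure is gas-phase electronic energy, from the complex of both partners. The climb comes out as a 22.6 kcal/mol barrier. For the whole step, the calculation gives a -74.0 kcal/mol reaction energy between the path's two minima. The start is one located arrangement of the partners, in one conformer, which need not be the lowest.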